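Question: how high is the barrier of the step `N#CC[N:2]1[CH2:4][CH2:9][C:8]1=O>>N#CC[N:2]=[C:8]=O.[CH2:4]=[CH2:9]`, and on what does the quoted number depend?

N2 carries a cyanomethyl group and belongs to a four-membered ring with C4, C9 and the carbonyl carbon C8. C4 and C9 are methylene carbons that carry only hydrogens. C9-C8 and C4-N2 break, C9-C4 rises to a double bond, and N2-C8 rises to a double bond. The step drawn here, read from left to right, is a [2+2] cycloreversion of a beta-lactam to an alkene and an isocyanate.

The forecaster reasoned that a four-centre fragmentation would be orbitally disfavoured. It judged that the cyanomethyl group should matter only modestly. The forecaster argued that hydrogens alone on C4 and C9 would give no radical or cation stabilisation at C9-C8. For the reaction energy, one would expect two sigma bonds to be traded for two pi bonds. The forecaster reasoned that opening the small ring and forming a stable isocyanate would help. It expected the products to lie above the reactant in electronic energy.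

For all that comes next, the level is ωB97M-V/def2-TZVP//B3LYP-D3(BJ)/def2-SVP in the gas phase and the energies are given in electronic energy, unless something else is named; a barrier is counted from the reactant at its lowest located minimum. The calculation gives a barrier of 58.4 kcal/mol in electronic energy above the reactant at its lowest located minimum at ωB97M-V/def2-TZVP//B3LYP-D3(BJ)/def2-SVP in the gas phase. The blind forecast of 56.0 kcal/mol for the barrier in electronic energy above the reactant at its lowest located minimum at ωB97M-V/def2-TZVP//B3LYP-D3(BJ)/def2-SVP in the gas phase lies 2.4 kcal/mol under the calculated value. For the whole step, the computed figure is a reaction energy of 21.4 kcal/mol in electronic energy between the separate, relaxed molecules of the two sides at ωB97M-V/def2-TZVP//B3LYP-D3(BJ)/def2-SVP in the gas phase. The blind forecast of 12.0 kcal/mol for the reaction energy in electronic energy between the separate, relaxed molecules of the two sides at ωB97M-V/def2-TZVP//B3LYP-D3(BJ)/def2-SVP in the gas phase lies 9.4 kcal/mol under the calculated value.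

One saddle point can carry several barriers, and the kind of energy comes first. The zero-point correction brings a barrier of 55.0 kcal/mol in electronic energy with zero-point energy above the reactant at its lowest located minimum at ωB97M-V/def2-TZVP//B3LYP-D3(BJ)/def2-SVP in the gas phase. Next in line is a barrier of 55.5 kcal/mol in enthalpy above the reactant at its lowest located minimum at ωB97M-V/def2-TZVP//B3LYP-D3(BJ)/def2-SVP in the gas phase. The free energy of activation is the difference in free energy between the saddle point and the reactant minimum. The harmonic treatment yields a barrier of 54.1 kcal/mol in free energy (harmonic, 1 atm) above the reactant at its lowest located minimum at ωB97M-V/def2-TZVP//B3LYP-D3(BJ)/def2-SVP in the gas phase. A separate treatment of the low modes yields a barrier of 54.4 kcal/mol in free energy (low modes after Grimme, 1 atm) above the reactant at its lowest located minimum at ωB97M-V/def2-TZVP//B3LYP-D3(BJ)/def2-SVP in the gas phase. At the other standard state the two stand as a barrier of 54.1 kcal/mol in free energy (harmonic, 1 M) above the reactant at its lowest located minimum at ωB97M-V/def2-TZVP//B3LYP-D3(BJ)/def2-SVP in the gas phase and a barrier of 54.4 kcal/mol in free energy (low modes after Grimme, 1 M) above the reactant at its lowest located minimum at ωB97M-V/def2-TZVP//B3LYP-D3(BJ)/def2-SVP in the gas phase.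

The method can also change while the structures stay put: with the saddle point and the minima on both sides kept as optimised at B3LYP-D3(BJ)/def2-SVP, the barrier in electronic energy above the reactant at its lowest located minimum in the gas phase comes to 57.0 kcal/mol at B3LYP-D3(BJ)/def2-SVP, 54.3 kcal/mol at B3LYP/6-31G(d), 58.4 kcal/mol at PBE0-D3(BJ)/def2-TZVP, 66.0 kcal/mol at ωB97X-D/def2-SVP and 58.4 kcal/mol at ωB97M-V/def2-TZVP. Counted against the level of the geometries, in electronic energy in the gas phase, the change from B3LYP-D3(BJ)/def2-SVP to B3LYP/6-31G(d)//B3LYP-D3(BJ)/def2-SVP lowers the barrier, counted from the reactant at its lowest located minimum, by 2.7 kcal/mol. In electronic energy in the gas phase, the change from B3LYP-D3(BJ)/def2-SVP to PBE0-D3(BJ)/def2-TZVP//B3LYP-D3(BJ)/def2-SVP raises the barrier, counted from the reactant at its lowest located minimum, by 1.4 kcal/mol. In electronic energy in the gas phase, the change from B3LYP-D3(BJ)/def2-SVP to ωB97X-D/def2-SVP//B3LYP-D3(BJ)/def2-SVP raises the barrier, counted from the reactant at its lowest located minimum, by 9.0 kcal/mol.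

The medium is the last thing varied. Going from the gas phase to a conductor-like polarizable continuum model of acetonitrile at B3LYP-D3(BJ)/def2-SVP, in electronic energy, moves the barrier, counted from the reactant at its lowest located minimum, by 0.3 kcal/mol, which counts as about the same. Going from the gas phase to the SMD (solvation model based on density) continuum model of acetonitrile at B3LYP-D3(BJ)/def2-SVP, in electronic energy, moves the barrier, counted from the reactant at its lowest located minimum, by 0.9 kcal/mol, which counts as about the same. Going from the gas phase to a conductor-like polarizable continuum model of toluene at B3LYP-D3(BJ)/def2-SVP, in electronic energy, moves the barrier, counted from the reactant at its lowest located minimum, by 0.2 kcal/mol, which counts as about the same. Going from the gas phase to the SMD (solvation model based on density) continuum model of toluene at B3LYP-D3(BJ)/def2-SVP, in electronic energy, raises the barrier, counted from the reactant at its lowest located minimum, by 1.1 kcal/mol.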